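`COC(=O)c1ccc([C:4]#[N+:8][CH-:7][C:5](C)=[CH2:6])cc1>>COC(=O)c1ccc([C:4]2=[N:8][CH:7]=[C:5](C)[CH2:6]2)cc1`

`CC(C)(C)[C:4]#[N+:8][CH-:7][C:5](C)=[CH2:6]>>CC(C)(C)[C:4]1=[N:8][CH:7]=[C:5](C)[CH2:6]1`

Read from left to right, both reactions drawn here are of one class: each is a 1,5-electrocyclisation of a C-vinyl nitrile ylide.

Both the 4-(methoxycarbonyl)phenyl member and the tert-butyl member start from the same open chain of five atoms: C4, N8, C7, C5 and C6, in that order. C4 is joined to N8 by a triple bond, and N8 carries a formal plus charge. C7 is a carbon with one hydrogen and a formal minus charge. C5 bears a methyl group and is double-bonded to C6, the methylene end of the chain. In the drawn reaction C6 bonds to C4: C4-C6 is the one new bond, and no bond breaks. C5-C6 drops to a single bond, and C7-C5 rises to a double bond. C4-N8 is drawn triple in the reactant and double in the product. Neither product carries a formal charge.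

The one group that is changed sits on C4, an atom that gains a bond. In the 4-(methoxycarbonyl)phenyl member, C4 carries a benzene ring, with the ester group across the ring from the carbon attached to C4. In the tert-butyl member, C4 carries a carbon bearing three methyl groups. Each product is a five-membered ring with one nitrogen, and that ring holds a carbon-nitrogen double bond, a carbon-carbon double bond and a methylene group.

Which barrier is the lower is said only for gaps over 1.0 kcal/mol; either member's barrier starts from the reactant at its lowest located minimum; the level B3LYP-D3(BJ)/def2-SVP and the gas phase apply to every barrier here; each structure is optimised at B3LYP-D3(BJ)/def2-SVP, and the harmonic frequencies are computed on it at the same level; the free energies are for 298.15 K, each molecule taken as an ideal gas at 1 atm.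

For the 4-(methoxycarbonyl)phenyl member the barrier in electronic energy is 12.6 kcal/mol, for the tert-butyl member it is 13.7 kcal/mol: the 4-(methoxycarbonyl)phenyl member has the lower barrier, by 1.1 kcal/mol.

In free energy, the 4-(methoxycarbonyl)phenyl member has a barrier of 13.4 kcal/mol and the tert-butyl member one of 14.5 kcal/mol; the gap is 1.1 kcal/mol, and the lower barrier is the 4-(methoxycarbonyl)phenyl member's.

Going from electronic energy to free energy, the barrier of the 4-(methoxycarbonyl)phenyl member moves by +0.8 kcal/mol, that of the tert-butyl member by +0.8 kcal/mol: taken as the tert-butyl member's barrier less the 4-(methoxycarbonyl)phenyl member's, the gap is +1.1 kcal/mol before the change and after, the same to the tenth.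

With 121 pairs of 108 reactions of this class counted, a gap moves by 0.4 kcal/mol in the median where a barrier moves by 0.8 kcal/mol (sizes alone), and by 1.1 kcal/mol or less in eight pairs of ten; of the 58 pairs with a called gap in electronic energy the order is the same in free energy for 43, the other way round for 1 and too close to call for 14; this pair is among those counted.

Turning to a further pair of the class, the estimate of the gap in free energy is the gap in electronic energy, to within 1.1 kcal/mol in eight cases of ten; a single barrier is another matter: its median move, 0.8 kcal/mol, is at least twice the gap's, 0.4 kcal/mol; none of these numbers says how accurate the harmonic treatment is.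

Here the gap moves by 0.0 kcal/mol, which is within the allowance of 1.1 kcal/mol; the 4-(methoxycarbonyl)phenyl member has the lower barrier in electronic energy and in free energy alike: the order holds.

How often such an estimate holds was counted on some computed cases of the class; for further cases it may hold less often.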